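`Clc1ccc(/[CH:8]=[S+:7]/[O-:3])cc1.CS[CH:1]=[CH2:4]>>CS[C@@H:1]1[C@H:8](c2ccc(Cl)cc2)[S:7][O:3][CH2:4]1`

`Fc1c(F)c(F)c(/[CH:8]=[S+:7]/[O-:3])c(F)c1F.CS[CH:1]=[CH2:4]>>CS[C@H:1]1[C@@H:8](c2c(F)c(F)c(F)c(F)c2F)[S:7][O:3][CH2:4]1`

The pair shown is made of two reactions of a single class: from left to right as drawn, a 1,3-dipolar cycloaddition of a sulfine (a thiocarbonyl oxide) to an alkene each time.

Both reactions share one alkene partner, a vinyl unit with a methylthio group on C1 and a methylene end at C4. They also share the three-atom chain of the sulfine, C8, S7 and O3, drawn with a formal positive charge on S7 and a formal negative charge on O3. The left-hand side of each reaction holds two separate molecules, the sulfine and the alkene. The right-hand side holds one neutral molecule, a saturated five-membered ring of C1, C8, S7, O3 and C4, in which the formal charges are gone. This ring has two bonds that the left-hand side does not have: C8-C1 and O3-C4 are new. C8-S7 drops to a single bond, and C1-C4 drops to a single bond. The one group that is changed is the aryl group on C8: a 4-chlorophenyl group in the 4-chlorophenyl member, a pentafluorophenyl group in the pentafluorophenyl member. On both sides of each reaction, this group is attached directly to C8, an atom whose bonds change. Its halogen atoms stand further off, on the aryl ring: one chlorine atom para to the point of attachment in the 4-chlorophenyl member, and five fluorine atoms, on every remaining ring carbon, in the pentafluorophenyl member.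

Two reaction energies within 1.0 kcal/mol of each other are too close to call; otherwise the more negative one is named as the lower; neither the kind of energy nor the medium changes: each number is an electronic reaction energy in the gas phase; reactants and products keep the structures optimised at B3LYP-D3(BJ)/def2-SVP, at whichever level their energy is computed; either member's reaction energy is a difference between the separate, relaxed molecules of the two sides: right-hand side less left-hand side.

For the reaction energy at B3LYP-D3(BJ)/def2-SVP the calculation returns -39.7 kcal/mol for the 4-chlorophenyl member and -37.6 kcal/mol for the pentafluorophenyl member; the difference comes to 2.1 kcal/mol, and the lower value belongs to the 4-chlorophenyl member.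

At B3LYP-D3(BJ)/def2-TZVP, -22.9 kcal/mol is computed as the reaction energy of the 4-chlorophenyl member, -20.1 kcal/mol as that of the pentafluorophenyl member, so that the 4-chlorophenyl member lies 2.8 kcal/mol lower.

Subtracting the 4-chlorophenyl member's reaction energy from the pentafluorophenyl member's gives the energy of a formal exchange: the pentafluorophenyl member's reaction forwards, the 4-chlorophenyl member's backwards.

On going from B3LYP-D3(BJ)/def2-SVP to B3LYP-D3(BJ)/def2-TZVP the reaction energy of the 4-chlorophenyl member shifts by +16.8 kcal/mol, the one of the pentafluorophenyl member by +17.5 kcal/mol; with its sign, the difference is +2.1 kcal/mol before and +2.8 kcal/mol after the change, 0.7 kcal/mol apart.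

For this class the count runs over 480 pairs, which draw on 376 reactions: the median sizes are 18.3 kcal/mol for the shift of a reaction energy and 0.6 kcal/mol for the change of a difference; in eight pairs out of ten the change stays at 1.5 kcal/mol or less; for the 374 pairs that can be ranked at B3LYP-D3(BJ)/def2-SVP, the ranking at B3LYP-D3(BJ)/def2-TZVP is the same in 329, reversed in 2 and too close to call in 43; this pair is part of that count.

On a further pair from this class, estimate the difference at B3LYP-D3(BJ)/def2-TZVP by the one at B3LYP-D3(BJ)/def2-SVP; eight times out of ten the two lie within 1.5 kcal/mol; the lower member stays the lower in 329 of 374 pairs that can be ranked; one reaction energy alone shifts by 18.3 kcal/mol in the median, at least double the 0.6 kcal/mol of a difference; the counts compare one setting with the other and give no verdict on either level.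

Carried over unchanged, this pair's difference would be off by 0.7 kcal/mol, within the 1.5 kcal/mol allowed; the ranking is the same both times: the 4-chlorophenyl member lies lower at B3LYP-D3(BJ)/def2-SVP and at B3LYP-D3(BJ)/def2-TZVP.

How often such an estimate holds was counted on some computed cases of the class; for further cases it may hold less often.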